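What has to happen to the bonds in `COC(=O)c1ccc([CH2:5][C:8][Cl:4])cc1>>COC(=O)c1ccc(/[CH:5]=[CH:8]\[Cl:4])cc1`, and what barrier does the calculation give for this step?

The bond to be made is H5-C8, and the bond to be broken is H5-C5. The step drawn here, read from left to right, is a 1,2-shift of hydrogen in a singlet carbene.

Let us go through the structures patiently, starting on the left of the arrow with `COC(=O)c1ccc(C[C]Cl)cc1`. This molecule is built on a benzene ring of six carbons, which carries two substituents para to each other. One substituent is a methyl ester group, attached through its carbonyl carbon. Its atoms carry no labels, and it is drawn alike on both sides of the arrow. The other substituent is a chain of two carbons that ends in chlorine.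

C5 is the chain carbon joined to the ring. Besides the ring, it bears two hydrogens, H5 and one unnamed hydrogen, and it is joined by a single bond to C8. C8 is the carbene carbon: it has two neighbours, C5 and Cl4, and bears no hydrogen. Cl4 is attached to C8 on both sides of the arrow, and that link is drawn single on both sides. Of the two hydrogens on C5, the arrow takes H5 across to C8.

On the right stands the product, `COC(=O)c1ccc(/[CH:5]=[CH:8]\[Cl:4])cc1`. H5-C8 is its new bond to hydrogen, and C5-C8 rises to a double bond. C5 now bears the ring and one hydrogen, and C8 bears Cl4 and the former H5. As drawn, the ring and Cl4 stand on the same side of the new double bond.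

The geometries come from B3LYP-D3(BJ)/def2-SVP; the barriers, electronic energies in the gas phase, count from the reactant at its lowest located minimum. The barrier of this step: 9.7 kcal/mol at B3LYP/def2-SVP; 10.2 kcal/mol at B3LYP-D3(BJ)/def2-SVP; the move, +0.5 kcal/mol. That move has a median of +0.3 kcal/mol in its class (117 steps computed alike) and runs from 0.0 kcal/mol to +1.3 kcal/mol in eight of ten: this step lies inside that span. A small median move, +0.3 kcal/mol: what counts on a next step of this class computed alike is the allowance, 1.0 kcal/mol around the barrier at B3LYP/def2-SVP with the median added: it held in eight of ten or more of these steps. For this step too the sum came within the allowance: 10.0 kcal/mol, 0.2 kcal/mol from its barrier at B3LYP-D3(BJ)/def2-SVP; taken as it is, the barrier at B3LYP/def2-SVP misses that at B3LYP-D3(BJ)/def2-SVP by 0.5 kcal/mol; this step is itself among the 117 steps counted.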